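`[H]/N=[C:3](\[C:7](N)=[C:6](C)C)[NH:1]C`

Start with N1, class: it carries a methyl group and one hydrogen, and it is bonded to C3. C3 also holds a second nitrogen, joined by a double bond and bearing one hydrogen of its own, and it is bonded to C7. C7 bears an amino group and is doubly bonded to C6, and C6 carries two methyl groups.

What does the step do to all this? Here is the reaction as drawn: `[H]/N=[C:3](\[C:7](N)=[C:6](C)C)[NH:1]C>>[H]/N=[C:3]1\[C-:7](N)[C:6](C)(C)[N@@H+:1]1C`. Read the right-hand side and you find N1 bonded to C6. So the N1-C6 bond forms, and C7-C6 drops to a single bond. What stays in place? The amino group stays on C7, both methyl groups stay on C6, and N1 keeps its methyl group and its hydrogen. N1, C3, C7 and C6 now make a four-membered ring. Count the formal charges in that product: N1 is positive and C7 is negative, and the reactant as drawn has none.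

At the saddle point, the reacting atoms form a ring of four atoms. That saddle point and the minima on both sides were optimised at B3LYP-D3(BJ)/def2-SVP, and every other level you meet today is a single point on those geometries.

So two questions are open. How high is this saddle point? And how far does that number differ from one level to the next?

A word on the convention: unless something else is named, an energy here is an electronic energy at B3LYP-D3(BJ)/def2-SVP in the gas phase, and a barrier is counted from the minimum at the reactant end of the path. The calculation finds a barrier in electronic energy above the minimum at the reactant end of the path at B3LYP-D3(BJ)/def2-SVP in the gas phase that comes to 61.6 kcal/mol. The step as a whole comes with a reaction energy of 48.8 kcal/mol in electronic energy between the minima at the two ends of the path at B3LYP-D3(BJ)/def2-SVP in the gas phase.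

Now strike the dispersion term from the level's name and you have B3LYP/def2-SVP. On those geometries it carries a barrier in electronic energy above the minimum at the reactant end of the path at B3LYP/def2-SVP//B3LYP-D3(BJ)/def2-SVP in the gas phase that comes to 61.9 kcal/mol. For the whole step you read a reaction energy of 49.3 kcal/mol in electronic energy between the minima at the two ends of the path at B3LYP/def2-SVP//B3LYP-D3(BJ)/def2-SVP in the gas phase. What does the dispersion term do to the barrier? At B3LYP-D3(BJ)/def2-SVP, in electronic energy, the D3(BJ) dispersion term moves the barrier, counted from the minimum at the reactant end of the path, by 0.3 kcal/mol, which counts as about the same.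

Next comes a level with another name altogether. On the same geometries it yields a barrier in electronic energy above the minimum at the reactant end of the path at M06-2X/def2-TZVP//B3LYP-D3(BJ)/def2-SVP in the gas phase that comes to 62.1 kcal/mol. The step then comes with a reaction energy of 45.8 kcal/mol in electronic energy between the minima at the two ends of the path at M06-2X/def2-TZVP//B3LYP-D3(BJ)/def2-SVP in the gas phase. How far is that barrier from the one on the geometry's own level? Going from B3LYP-D3(BJ)/def2-SVP to M06-2X/def2-TZVP//B3LYP-D3(BJ)/def2-SVP, in electronic energy in the gas phase, moves the barrier, counted from the minimum at the reactant end of the path, by 0.5 kcal/mol, which counts as about the same.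

One more level remains. On those geometries you get a barrier in electronic energy above the minimum at the reactant end of the path at ωB97M-V/def2-TZVP//B3LYP-D3(BJ)/def2-SVP in the gas phase that comes to 60.9 kcal/mol. For the whole step, on the same geometries, you read a reaction energy of 45.3 kcal/mol in electronic energy between the minima at the two ends of the path at ωB97M-V/def2-TZVP//B3LYP-D3(BJ)/def2-SVP in the gas phase. And the distance to the geometry's own level? Going from B3LYP-D3(BJ)/def2-SVP to ωB97M-V/def2-TZVP//B3LYP-D3(BJ)/def2-SVP, in electronic energy in the gas phase, moves the barrier, counted from the minimum at the reactant end of the path, by 0.7 kcal/mol, which counts as about the same.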